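A forecaster of this step had the structures and the bonds that change in front of it, and it had no number from any calculation. Drawn with labels, the step is `COc1cc(/C=C2\C(=O)c3c[c:9]([O-:1])ccc3O[C@@H]2c2ccc(O)c(OC)c2)ccc1O.[CH3:3][Br:4]>>COc1cc(/C=C2\C(=O)c3c[c:9]([O:1][CH3:3])ccc3O[C@@H]2c2ccc(O)c(OC)c2)ccc1O.[Br-:4]`. As drawn, from left to right, this step is a displacement of halide from an alkyl halide by an aryloxide.

What can be read from the drawing alone? In the substrate, O1 stands on ring carbon C9 and bears the negative charge. In the bromomethane, C3 carries three hydrogens and Br4. O1-C3 forms and C3-Br4 breaks. In the products, O1 is bonded to both C9 and C3, and Br4 stands alone as bromide.

What would have to be known to estimate the height of this step? The forecaster pictured O1 attacking C3 from the back, with bromide as a good leaving group. It argued that an oxygen anion with no solvent about it would be very reactive. The forecaster assumed that delocalisation into the ring would moderate that reactivity only in part. It judged that the electronic level of the transition state would lie below the separated species. The forecaster reasoned that joining two molecules into one would cost free energy because translational and rotational entropy would be lost. It concluded that this cost would lift the free-energy barrier above the electronic level.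

And the geometry? The forecaster reasoned that a strong new carbon-oxygen bond would make the step release energy, so the transition state should be early to moderately early. It expected C3-Br4 to be stretched at the saddle point, and it expected O1-C3 to stand above its final length.

Each of these claims needs a number, and each number needs a footing. The level is OrbMol v2 in the gas phase, the energies are given in free energy (low modes after Grimme, 1 atm) and a barrier is counted from the separated molecules, unless something else is named. OrbMol v2 is a neural network potential trained on ωB97M-V/def2-TZVPD energies and forces; only one starting conformer was followed.

How high is the step, then? The calculation finds a barrier of 13.0 kcal/mol. The blind forecast of 7.0 kcal/mol for the barrier was 6.0 kcal/mol too low. And what separates the two sides? Next comes a -10.3 kcal/mol reaction energy between the separate, relaxed molecules of the two sides.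

What can be said of the bonds at the saddle point? The bond orders are of Wiberg's kind from GFN2-xTB and the charges are GFN2-xTB charges, on the potential's geometries. The optimised structure has a bond order of 0.33 for O1-C3 at the transition state, a bond order of 0.58 for C3-Br4 and a bond order of 1.33 for C9-O1. Has charge moved between the partners? The substrate has given up charge at the transition state, and the bromomethane has taken up charge at the transition state.

That leaves the lengths. The bond that breaks comes with C3-Br4 measuring 1.96 Å at the reactant end of the path and C3-Br4 measuring 2.33 Å at the transition state. The forecast of 2.28 Å for C3-Br4 was 0.05 Å too short, which counts as a hit. The bond that forms comes with O1-C3 measuring 1.43 Å at the product end of the path and O1-C3 measuring 2.03 Å at the transition state. The forecast of 2.05 Å for O1-C3 was 0.02 Å too long, which counts as a hit.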